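Start with what is drawn. One partner is `[CH2:5]=[C:9]=[NH:1]`, a three-atom chain in which C9 sits in the middle, double-bonded on one side to N1, which carries a hydrogen, and on the other to the methylene carbon C5. The other partner is `C[NH:4][CH:7]=O`: its nitrogen N4 carries a methyl group and a hydrogen and is attached to the formyl carbon C7, which bears the oxygen. In the product `[H]/[N:1]=[C:9](/[CH2:5][CH:7]=O)[NH:4]C` the formyl group hangs on C5, and N4, with its methyl group, is attached to C9. Two new bonds are needed for that. C5-C7 forms and N4-C9 forms. One bond is given up: N4-C7 breaks. C5-C9 drops to a single bond in the drawing. The reacting atoms N4, C9, C5 and C7 make up a ring of four atoms at the transition state.

What would one expect from the structures alone? The forecaster reasoned that C9 is the place where a nucleophile adds. It thought that the lone pair on N4 is a weak nucleophile, but mistook it for the only one at hand (the amide oxygen, N1 and C5 are nucleophilic too). The forecaster therefore expected the nitrogen to bond to C9 before the formyl carbon is taken up by C5. It pictured negative character building on C5, which would then swing onto C7 while the amide bond gives way. The forecaster concluded that the path would run in two stages behind one saddle point. It judged that the saddle would lie midway in overall progress. It expected a costly climb, since a poor nucleophile should have to attack and an amide bond should have to be cut within a four-atom ring.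

Now to the computed path, with two conventions up front. For the energies, what follows is electronic energy at B3LYP-D3(BJ)/def2-SVP in the gas phase wherever nothing else is named, with each barrier counted from the complex of the two partners. For the bonds, by bond order is meant the Wiberg bond order in the IAO basis.

The place to look on the reactant side is the contact between nitrogen and the middle carbon, set against the formyl carbon's two neighbours: at 25% of the stretch of the path in which the bonds change the electronic energy at B3LYP-D3(BJ)/def2-SVP in the gas phase is 46.5 kcal/mol above the complex of the two partners, with C5-C7 at 2.57 Å (bond order 0.11), N4-C9 at 1.78 Å (0.50), N4-C7 at 1.48 Å (0.91).

The top of the profile is a 48.7 kcal/mol barrier in electronic energy above the complex of the two partners at B3LYP-D3(BJ)/def2-SVP in the gas phase. Beside it stands a 48.4 kcal/mol barrier in electronic energy above the complex of the two partners at ωB97M-V/def2-TZVP//B3LYP-D3(BJ)/def2-SVP in the gas phase. On the height of the climb, the blind forecast of 38.0 kcal/mol for the barrier in electronic energy above the complex of the two partners at B3LYP-D3(BJ)/def2-SVP in the gas phase was 10.7 kcal/mol too low. The blind forecast that the transition state would be central holds: judged by how far the bond changes have come, the transition state is central.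

Past the top, the thing to watch is the formyl carbon between its old partner and its new one: at 49% of the stretch of the path in which the bonds change the electronic energy at B3LYP-D3(BJ)/def2-SVP in the gas phase is 45.8 kcal/mol above the complex of the two partners, with C5-C7 at 2.11 Å (bond order 0.49), N4-C9 at 1.53 Å (0.83), N4-C7 at 1.68 Å (0.63).

What about the two bonds that nitrogen takes part in? The calculation finds that along the path N4-C7 lags behind N4-C9. As for the two new bonds, the blind forecast that N4-C9 would change before C5-C7 along the path has the numbers leaning in its favour: they put N4-C9 ahead, though not by enough on every measure for a firm call. Concerning the shape of the path, the forecast that the path would run in two stages does not hold: the path runs in one stage.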